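`C/[CH:1]=[C:7](/N)[CH:8](C)[CH:4]=O`

Start with the ring, and take nothing on trust. Four atoms carry the whole event: C1, C7, C8 and C4, and at the transition state they form a ring of four atoms. The reactant is `C/[CH:1]=[C:7](/N)[CH:8](C)[CH:4]=O`, the product `C[CH:1]([CH:4]=O)/[C:7](N)=[CH:8]/C`. Reading the two drawings against each other, the formyl carbon C4 is bonded to C8 at the start and to C1 at the end. C7, which bears the amino group, stays between C1 and C8 throughout. One bond forms, C1-C4. One bond breaks, C4-C8. In the drawings C1-C7 drops to a single bond, and C7-C8 rises to a double bond. The formyl group moves from one end of a chain of three carbons to the other end.

What has to be known? How long are the two bonds to C4 at the start of the stretch in which the bonds change, and how long at its end? Where on that stretch does the transition state lie? How high is the barrier? Does the path run through one stage or through several?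

Two conventions come ahead of any number. For the bonds, by bond order is meant the Wiberg bond order in the IAO basis. For the energies, barriers are counted from the minimum at the reactant end of the path; unless something else is named they are given in electronic energy, in the gas phase, at B3LYP-D3(BJ)/def2-SVP.

Now look at C4 and its two carbon neighbours at the reactant end of the stretch. There, 1% into the stretch of the path in which the bonds change, the electronic energy at B3LYP-D3(BJ)/def2-SVP in the gas phase stands at 13.0 kcal/mol above the minimum at the reactant end of the path; C1-C4 is 2.58 Å long (bond order 0.07), C4-C8 is 1.55 Å long (0.92).

The next thing to ask for is the top of the path and the place of C4 there. According to the calculation, the transition state lies at 45% of the stretch of the path in which the bonds change. At that place, 45% into the stretch of the path in which the bonds change, the electronic energy at B3LYP-D3(BJ)/def2-SVP in the gas phase stands at 43.0 kcal/mol above the minimum at the reactant end of the path; C1-C4 is 1.87 Å long (bond order 0.54), C4-C8 is 1.85 Å long (0.57). A sceptic then asks how the position is to be judged, and the answer is that judged by how far the bond changes have come, the transition state is central.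

Each of the two bonds to C4 has its own midpoint of change, and both can be located. In the computed path, C1-C4 reaches half of its change at 43% of the stretch of the path in which the bonds change, and C4-C8 reaches half of its change at 49% of that stretch.

Is there any resting place between the two ends? By the computed profile, the path has a single stage.

Now the height. The path's own level yields a barrier in electronic energy above the minimum at the reactant end of the path at B3LYP-D3(BJ)/def2-SVP in the gas phase that comes to 43.0 kcal/mol. A single model deserves a check, and the second level on the same geometry yields a barrier in electronic energy above the minimum at the reactant end of the path at ωB97M-V/def2-TZVP//B3LYP-D3(BJ)/def2-SVP in the gas phase that comes to 42.2 kcal/mol.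

What remains is to look at C4 once more, at the product end of the stretch, with its distances to C1 and to C8. There, 100% into the stretch of the path in which the bonds change, the electronic energy at B3LYP-D3(BJ)/def2-SVP in the gas phase stands at 14.5 kcal/mol above the minimum at the reactant end of the path; C1-C4 is 1.55 Å long (bond order 0.92), C4-C8 is 2.60 Å long (0.08).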